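What could the forecaster see, and what not? It saw the drawn reaction `[H]/[N:3]=[C:2](/C)[CH:9](O)[CH:8]=O>>C/[C:2](=[CH:9]\O)[NH:3][CH:8]=O`, the four bonds that change, and the method and medium of the calculation. It saw no energy, no distance and no bond order.

What do the structures themselves say? In the reactant `[H]/[N:3]=[C:2](/C)[CH:9](O)[CH:8]=O` the imine nitrogen N3 is double-bonded to C2, which carries a methyl group. C2 is bonded to C9, and C9 carries a hydroxyl group and the formyl carbon C8. In the product `C/[C:2](=[CH:9]\O)[NH:3][CH:8]=O` the formyl group sits on N3. C8-C9 breaks and N3-C8 forms. N3-C2 drops to a single bond and C2-C9 rises to a double bond. The hydrogen on N3 and the hydrogen of the hydroxyl group keep their places. The reacting atoms N3, C2, C9 and C8 form a ring of four atoms at the transition state.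

How high did the forecaster think the barrier would be? The forecaster reasoned that C8 must be partly bonded to both N3 and C9 in a tight ring of four atoms, and that this should cost much energy. It thought that the carbonyl group on C8 would help by taking up electron density from the nitrogen, and that the hydroxyl group on C9 would help the developing enol. The forecaster judged that these two effects would only temper the barrier.

Where did it place the transition state? The forecaster expected the product to be the lower side in energy, since it thought the amide and enamide character should outweigh what is given up with the aldehyde and the imine. From a moderate release of energy and a tight ring the forecaster inferred that the transition state would be central.

What did it think of the two distances? The forecaster expected C8-C9 to be clearly stretched. It reasoned that N3-C8 should be somewhat shorter than C8-C9, since the contact to nitrogen would have to be developed for C8 to release C9.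

What does the saddle point look like? The calculation gives 2.00 Å for C8-C9 and 1.55 Å for N3-C8 at the transition state. For what comes next, bond orders are Wiberg bond orders in the IAO basis and charges are IAO charges, at B3LYP-D3(BJ)/def2-SVP on the data set's geometries. At the same geometry the calculation gives a C8-C9 bond order of 0.44 at the transition state and an N3-C8 bond order of 0.81. The two backbone bonds show an N3-C2 bond order of 1.46 and a C2-C9 bond order of 1.23. On how far each changing bond has come: C8-C9 has made 56% of its change in bond order, and N3-C8 has made 67% of its change in bond order. For the pair, the two forming and breaking bonds have made 62% of their change in bond order on average. The calculation also gives a charge of 0.26 e on C8 and a charge of -0.29 e on N3.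

What do the energies come to? A convention is needed here: unless something else is named, an energy here is an electronic energy at B3LYP-D3/TZVP in the gas phase, and a barrier is counted from the reactant as the data set optimised it on its own. The RGD1 data set reports no path followed from this saddle point at a DFT level; it assigned the saddle point to this reaction with a trained classifier; the energies, at B3LYP-D3/TZVP, are the set's own, and the bond orders and charges are ours, at B3LYP-D3(BJ)/def2-SVP on the set's geometries. The data set lists this step in the opposite direction: the side told here as the reactant is the one that it lists as the product, and the barrier told here is counted from the data set's own energies of the saddle point and of that side. The calculation gives a 51.4 kcal/mol barrier in electronic energy at B3LYP-D3/TZVP in the gas phase (above the reactant as the data set optimised it on its own). Between the two sides it gives a -7.8 kcal/mol reaction energy in electronic energy at B3LYP-D3/TZVP in the gas phase (between the molecules of the two sides, each as the data set optimised it on its own). For the back reaction it gives a reverse barrier of 59.3 kcal/mol in electronic energy at B3LYP-D3/TZVP in the gas phase (above the product as the data set optimised it on its own).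

What became of each item? On the barrier: the blind forecast of 37.0 kcal/mol for the barrier in electronic energy at B3LYP-D3/TZVP in the gas phase (above the reactant as the data set optimised it on its own) lies 14.4 kcal/mol under the calculated value. On the position of the saddle point: the blind forecast that the transition state would be central does not hold: the transition state is late. On the breaking bond: the blind forecast of 2.05 Å for C8-C9 at the transition state is 0.05 Å longer than the calculated value and counts as a hit. On the forming bond: the forecast of 1.85 Å for N3-C8 is 0.30 Å longer than the calculated value.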